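`CC(C)(C)O[CH2:2][C:4](=O)[N:5]=[N+:1]=[N-:8]`

Bonds to make and bonds to break: you need C2-N5, C2-C4 and N5-N1, and you read them off `CC(C)(C)O[CH2:2][C:4](=O)[N:5]=[N+:1]=[N-:8]>>CC(C)(C)O[CH2:2][N:5]=[C:4]=O.[N:1]#[N:8]`. As drawn, from left to right, this step is a Curtius rearrangement.

What do you have on the left? One molecule, `CC(C)(C)O[CH2:2][C:4](=O)[N:5]=[N+:1]=[N-:8]`, an acyl azide. Start at the tert-butoxy group: its oxygen is bonded to the methylene carbon C2, and C2 carries two hydrogens. C2 is also bonded to the carbonyl carbon C4, which bears a double bond to oxygen and a single bond to N5. From N5 runs a chain of three nitrogens, N5, N1 and N8, drawn with double bonds, a formal plus charge on N1 and a formal minus charge on N8. The molecule as a whole is neutral.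

What has to happen to it? C2-N5 forms, the one new single bond of the step. C2-C4 breaks, so the carbonyl carbon gives up the methylene carbon. N5-N1 breaks, so the chain of nitrogens comes apart between N5 and N1. What of the bonds that stay? C4-N5, a single bond on the left, rises to a double bond. N1-N8, a double bond on the left, is a triple bond on the right.

And what do you get? Two molecules: `CC(C)(C)O[CH2:2][N:5]=[C:4]=O`, an isocyanate in which C2 bears N5 where it bore C4, and `[N:1]#[N:8]`, dinitrogen, with no formal charge left on N1 or N8.

Geometries from B3LYP-D3(BJ)/def2-SVP; on them electronic energies in the gas phase, barriers from the reactant at its lowest located minimum. This step's barrier reads 35.0 kcal/mol at B3LYP-D3(BJ)/def2-SVP and 29.6 kcal/mol at B3LYP-D3(BJ)/def2-TZVP, a move by -5.4 kcal/mol. Eight of ten of the 203 steps of its class computed alike show a move between -6.8 kcal/mol and -5.2 kcal/mol, with a median of -5.7 kcal/mol: this step lies inside that span. In eight of ten or more of these steps the class's median, added to the barrier at B3LYP-D3(BJ)/def2-SVP, gave the barrier at B3LYP-D3(BJ)/def2-TZVP to within 1.1 kcal/mol: on a next step of the class computed alike allow for that much. Tried on this step: 29.3 kcal/mol expected, 29.6 kcal/mol found at B3LYP-D3(BJ)/def2-TZVP: off by 0.3 kcal/mol, inside the allowance.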